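`CC[CH:1]=[N+:5]=[N-:2].FC(F)[C:4]#[CH:7]>>CC[C@H:1]1[N:5]=[N:2][C:4](C(F)F)=[CH:7]1`

`[CH2:1]=[N+:5]=[N-:2].FC(F)[C:4]#[CH:7]>>FC(F)[C:4]1=[CH:7][CH2:1][N:5]=[N:2]1`

As drawn, from left to right, either reaction is a 1,3-dipolar cycloaddition of a diazo compound to an alkyne.

The two structures differ at one position: C1 of the diazo compound carries an ethyl group and a hydrogen in the ethyl member, and two hydrogens in the hydrogen member. The rest of the drawing is common to both reactions. In each diazo compound C1 is double-bonded to N5, which bears the formal positive charge and is double-bonded in turn to the terminal N2, which bears the formal negative charge. The partner in both reactions is the same terminal alkyne: C7 carries a hydrogen, and C4 carries a difluoromethyl group. Two bonds form, C1-C7 and N2-C4, and no bond breaks as drawn. C1-N5 drops to a single bond, and C7-C4, triple in the alkyne, is double in the product. The varied group sits directly on C1, an atom that gains a bond. Each product is a five-membered ring of C1, N5, N2, C4 and C7 that carries no formal charges and keeps a double bond between the two nitrogens. In the product of the ethyl member C1 is a stereocentre, drawn as one configuration, bearing the ethyl group and a hydrogen; in the product of the hydrogen member C1 is a methylene group.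

Two barriers that lie 1.0 kcal/mol or less apart count as too close to call; each structure is the one optimised in the gas phase, and the solvent model is laid on it by a single point; the numbers compared are electronic energies at B3LYP-D3(BJ)/def2-SVP; for either member a barrier is the height above the separated molecules.

In the gas phase the barrier is 6.9 kcal/mol for the ethyl member and 9.6 kcal/mol for the hydrogen member: the two lie 2.7 kcal/mol apart, and the ethyl member has the lower barrier.

In a conductor-like polarizable continuum model of toluene the calculation gives 6.9 kcal/mol for the ethyl member and 9.7 kcal/mol for the hydrogen member; the ethyl member's is the lower by 2.8 kcal/mol.

The barriers move by 0.0 kcal/mol for the ethyl member and by +0.1 kcal/mol for the hydrogen member between the gas phase and the conductor-like model of toluene; the gap, the hydrogen member's barrier less the ethyl member's, goes from +2.7 kcal/mol to +2.8 kcal/mol: a move of 0.1 kcal/mol.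

Taking the counted pairs of the class together, 326 pairs of 312 reactions, the same change of medium moves a barrier by 0.9 kcal/mol in the median and a pair's gap by 0.3 kcal/mol, sizes without sign; eight of ten gaps move by 0.7 kcal/mol or less; among the 225 pairs with a called gap in the gas phase the order is the same in the conductor-like model of toluene for 211, the other way round for none and too close to call for 14; the count holds this pair too.

As for a further pair of this class, the gap in the conductor-like model of toluene is usually found within 0.7 kcal/mol of the gap in the gas phase; the barriers themselves move at least twice as far: 0.9 kcal/mol in the median against 0.3 kcal/mol; these numbers are on the change of medium alone, not on how true the continuum model is.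

This pair's gap moves by 0.1 kcal/mol, within the 0.7 kcal/mol that eight of ten keep; the ethyl member has the lower barrier in the gas phase and in the conductor-like model of toluene alike: the order holds.

How often such an estimate holds was counted on some computed cases of the class; for further cases it may hold less often.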